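Start with what the drawing shows. In `Fc1ccccc1[C:3]#[N+:8][O-:2]` the carbon C3 carries an aryl ring with a fluorine next to the point of attachment, and it is joined to N8, which bears the oxygen O2. The partner `C1[CH:7]=[CH:5]1` is a ring of three carbons in which C7 and C5 share the double bond and both are tied to the same methylene carbon. In the same step C3-C7 forms and O2-C5 forms, and the result is `Fc1ccccc1[C:3]1=[N:8][O:2][C@@H:5]2C[C@H:7]12`, in which the three-membered ring is kept. The reacting atoms make up a ring of five atoms at the transition state.

The forecaster reasoned that both new bonds would form in one transition state without much bending of the dipole. It reasoned that the small ring should give up part of its built-in tension as C5 and C7 turn tetrahedral. The forecaster expected this release to bring the barrier down and to make the reaction give off more energy than an ordinary alkene would. The aryl group and its fluorine were expected to change the outcome only slightly.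

Now a convention is needed for the energies: the level is ωB97M-V/def2-TZVP//B3LYP-D3(BJ)/def2-SVP in the gas phase and the energies are given in electronic energy, unless something else is named; a barrier is counted from the separated molecules. For the climb to the saddle point the calculation gives a barrier in electronic energy above the separated molecules at ωB97M-V/def2-TZVP//B3LYP-D3(BJ)/def2-SVP in the gas phase that comes to 9.4 kcal/mol. On that height, the blind forecast of 8.0 kcal/mol for the barrier in electronic energy above the separated molecules at ωB97M-V/def2-TZVP//B3LYP-D3(BJ)/def2-SVP in the gas phase lies 1.4 kcal/mol under the calculated value and counts as a hit. The product side is described by a reaction energy in electronic energy between the separate, relaxed molecules of the two sides at ωB97M-V/def2-TZVP//B3LYP-D3(BJ)/def2-SVP in the gas phase that comes to -75.6 kcal/mol. The blind forecast of -68.0 kcal/mol for the reaction energy in electronic energy between the separate, relaxed molecules of the two sides at ωB97M-V/def2-TZVP//B3LYP-D3(BJ)/def2-SVP in the gas phase lies 7.6 kcal/mol over the calculated value.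

From where is the barrier counted? The two molecules can meet in a complex on the way, and starting there one finds a barrier in electronic energy above the complex of the two partners at ωB97M-V/def2-TZVP//B3LYP-D3(BJ)/def2-SVP in the gas phase that comes to 13.1 kcal/mol. At the level of the geometry itself, counted from the complex of the two partners the barrier in electronic energy at B3LYP-D3(BJ)/def2-SVP in the gas phase is 4.9 kcal/mol higher than counted from the separated molecules. The depth of the complex is no sharp number here: in a double-zeta basis close partners borrow each other's basis functions, and that lowers both the complex and the transition state by a few kcal/mol against the separated molecules.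

What do other levels say of the same geometries? Side by side, on the geometries optimised at B3LYP-D3(BJ)/def2-SVP, the saddle point's and those of the minima on both sides, the barrier in electronic energy above the separated molecules in the gas phase comes to 5.7 kcal/mol at B3LYP-D3(BJ)/def2-SVP, 10.3 kcal/mol at B3LYP/6-31G(d), 9.0 kcal/mol at ωB97X-D/def2-SVP and 9.4 kcal/mol at ωB97M-V/def2-TZVP. Taken singly, set against B3LYP-D3(BJ)/def2-SVP, B3LYP/6-31G(d)//B3LYP-D3(BJ)/def2-SVP raises the barrier, counted from the separated molecules, by 4.7 kcal/mol, both in electronic energy in the gas phase. For the remaining comparison, set against B3LYP-D3(BJ)/def2-SVP, ωB97X-D/def2-SVP//B3LYP-D3(BJ)/def2-SVP raises the barrier, counted from the separated molecules, by 3.4 kcal/mol, both in electronic energy in the gas phase.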